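How high is the barrier for this step, and how long is the forming bond at the transition state?

Let us begin with what the forecaster could see, and what it could not. It had the structures, the bond that changes and the question, and it had no number from the calculation, neither an energy nor a length.

The reaction as drawn is `O(c1cccc(c1O[C@@H]([C@@H](O)c1[cH:1][cH:4][c:5]2OC(F)(Oc2c1)F)C)OC)C.F[C:8](F)F>>F[C:8](F)([C@H:4]1[CH:1]=C([C@@H]([C@H](Oc2c(OC)cccc2OC)C)O)C=C2[C:5]1OC(F)(O2)F)F`.

The step is an attack of a small carbon radical on a ring carbon of a six-membered aromatic ring.

Read the drawing with care. The substrate has a six-membered aromatic ring fused to a five-membered ring that holds two oxygens and a carbon bearing two fluorines. C4 carries a hydrogen and sits between C1 and C5, and C5 bears one of the ring oxygens. The trifluoromethyl radical has its carbon labelled C8. In the product, C4 carries both the hydrogen and the trifluoromethyl group. One bond forms, C4-C8, and none breaks.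

Now the forecaster's reasoning. The forecaster reasoned that the radical was electrophilic and reactive. It argued that the new carbon-carbon bond was strong, so the step should be clearly exothermic. A reactant-like transition state should therefore appear, with a long forming bond. The forecaster thought the oxygen on C5 should stabilise the developing spin and partial positive charge, but the two fluorines should weaken that donation. It judged the ring about as nucleophilic as a simple arene, or a little less. The cost of disturbing the aromatic ring would be partly offset, it reasoned, by long-range attraction and charge transfer from ring to radical. The forecaster concluded with one figure for the barrier and one length for the forming bond.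

For the calculation itself, gas-phase electronic energy is meant, counted from the isolated molecules. OrbMol v2 (a neural network potential) supplied both energies and geometries.

This step has a 3.2 kcal/mol barrier. The blind guess of 3.5 kcal/mol for the barrier came out 0.3 kcal/mol too high. The path was traced from a single initial conformer.

Next, the ring around C4. The computation yields C4-C5 at 1.37 Å in the path's first minimum, C4-C5 measuring 1.39 Å at the transition state and C4-C5 measuring 1.48 Å at the path's product end. On the neighbouring side of the same atom it has C1-C4 of length 1.40 Å at the path's reactant end, C1-C4 measuring 1.43 Å at the transition state and C1-C4 measuring 1.51 Å at the product end.

Now the forming bond itself. The optimised structures show C4-C8 of length 1.53 Å at the path's end, against C4-C8 measuring 2.18 Å at the transition state. The forecast of 2.30 Å for C4-C8 lay 0.12 Å too long. The potential approximates ωB97M-V with def2-TZVPD. To agree with DFT on similar steps, the energy of the separated reactants was raised by four tenths of a kcal/mol.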